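`C[C:4]([CH3:2])=[C:8](C)[CH-:6][N+:10]#[C:9]c1c(F)c(F)c(F)c(F)c1F>>C[C:4](=[CH2:2])/[C:8](C)=[CH:6]\[N:10]=[CH:9]\c1c(F)c(F)c(F)c(F)c1F`

`C[C:4]([CH3:2])=[C:8](C)[CH-:6][N+:10]#[C:9]c1cccc(F)c1>>C[C:4](=[CH2:2])/[C:8](C)=[CH:6]\[N:10]=[CH:9]\c1cccc(F)c1`

The two reactions drawn here belong to one class: read from left to right, each is a [1,6] shift of hydrogen from a methyl group, cis to the dipole on the far carbon of the vinyl group, to the nitrile carbon of a C-vinyl nitrile ylide, giving a 2-azatriene.

The pentafluorophenyl member and the 3-fluorophenyl member share one reacting chain, which runs from C2 through C4, C8, C6 and N10 to C9. In each reactant, C2 is a methyl carbon on C4 and holds H2, and C4 carries a second methyl group. C4 is doubly bonded to C8, which also carries a methyl group and is bonded to C6. N10 is triply bonded to C9. The formal charges are negative on C6 and positive on N10. One bond forms and one breaks, the same in both reactions: the H2-C2 bond breaks and the H2-C9 bond forms. Along the chain, C2-C4 rises to a double bond, C4-C8 drops to a single bond and C8-C6 rises to a double bond. The one group that differs is the aryl ring on C9. The pentafluorophenyl member has a fluorine atom on every ring carbon other than the one bonded to C9; the 3-fluorophenyl member has one fluorine atom, meta to that ring carbon. This group sits directly on an atom that gains a bond, at the opposite end of the chain from C2. Each product is drawn without formal charges: C2 is a methylene end, N10 is doubly bonded to C9, and C9 carries the former H2 beside its aryl ring.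

A gap is called only where it is larger than 1.0 kcal/mol; a barrier means, for both members, the height above the reactant at its lowest located minimum; the kind of energy and the medium stay the same throughout: electronic energy, in the gas phase; no structure is optimised anew for either level: the geometries are those of B3LYP-D3(BJ)/def2-SVP.

The barriers at M06-2X/def2-TZVP are 14.5 kcal/mol for the pentafluorophenyl member and 15.4 kcal/mol for the 3-fluorophenyl member; with 0.9 kcal/mol between the two, the barriers are too close to call.

The pentafluorophenyl member's barrier stands at 13.0 kcal/mol and the 3-fluorophenyl member's at 14.5 kcal/mol at ωB97M-V/def2-TZVP; the gap is 1.5 kcal/mol, and the lower barrier is the pentafluorophenyl member's.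

Set against M06-2X/def2-TZVP, ωB97M-V/def2-TZVP moves the pentafluorophenyl member's barrier by -1.5 kcal/mol and the 3-fluorophenyl member's by -0.9 kcal/mol; the 3-fluorophenyl member's barrier less the pentafluorophenyl member's makes a gap of +0.9 kcal/mol before the change and of +1.5 kcal/mol after, a move of 0.6 kcal/mol.

With 123 pairs of 113 reactions of this class counted, the sizes of the moves have these medians: 0.9 kcal/mol for a barrier, 0.1 kcal/mol for a gap; for eight of ten gaps the move is 0.4 kcal/mol or less; of the 40 pairs whose gap is called at M06-2X/def2-TZVP, the order at ωB97M-V/def2-TZVP is the same in 38, the reverse in none and too close to call in 2; this pair is among those counted.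

Turning to a further pair of the class, the estimate of the gap at ωB97M-V/def2-TZVP is the gap at M06-2X/def2-TZVP, to within 0.4 kcal/mol in eight cases of ten; a barrier by itself moves by 0.9 kcal/mol in the median, at least twice as far as a gap (0.1 kcal/mol); these numbers are on the change of level alone, not on how true either level is.

For this pair the gap's move is 0.6 kcal/mol: beyond the 0.4 kcal/mol that covers eight cases of ten; at M06-2X/def2-TZVP the two are too close to call; at ωB97M-V/def2-TZVP the pentafluorophenyl member has the lower barrier.

How often such an estimate holds was counted on some computed cases of the class; for further cases it may hold less often.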